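In `C=[C:6]=[O:9].O=[C:1]=[CH:2]Cl>>C=[C:6]1[O:9][C:1](=O)[C@H:2]1Cl`, a chlorine sits on C2, next to the ketene carbon C1, and a methylene end sits on C6, the central carbon of the other ketene. As drawn, from left to right, this step is a [2+2] cycloaddition of two ketenes to a 4-alkylidene beta-lactone (the diketene type).

The left side holds two separate molecules: the parent ketene `C=[C:6]=[O:9]`, with C6 double-bonded to O9, and chloroketene `O=[C:1]=[CH:2]Cl`, with C1 double-bonded to C2. The right side holds one molecule, `C=[C:6]1[O:9][C:1](=O)[C@H:2]1Cl`, with a four-membered ring that contains one oxygen atom. Two bonds form. C2-C6 is a new bond, and it joins the chlorine-bearing carbon to the carbon with the methylene end. C1-O9 is a new bond, and it joins the oxygen of the parent ketene to the central carbon of chloroketene. C2-C1 drops to a single bond, and C6-O9 drops to a single bond. The ring oxygen O9 comes from the parent ketene, and the carbonyl oxygen on C1 comes from chloroketene. In the product, C2 is a stereocentre, drawn with one configuration.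

A reaction energy here is the product side's energy less the reactant side's, taken between the separate, relaxed molecules of the two sides; in this class two molecules become one; the geometries, the harmonic frequencies and the energies all come from one level, B3LYP-D3(BJ)/def2-SVP in the gas phase. For this step the calculation gives a reaction energy of -30.7 kcal/mol in electronic energy and of -25.7 kcal/mol with zero-point energy: its correction is +5.0 kcal/mol. Zero-point energy is what vibrations hold even at absolute zero; where two molecules join, part of their translation and rotation turns into new vibrations, which add to the product side's zero-point energy. Taking every class together, over 22,029 computed steps in which two molecules become one, none larger than 28 non-hydrogen atoms, the corrections centre on a median of +4.5 kcal/mol, with four in five between +3.4 kcal/mol and +5.6 kcal/mol; for a similar step of a class not counted here: add 4.5 kcal/mol to its electronic reaction energy; margin 1.1 kcal/mol. That margin comes from the classes counted, most of them cycloadditions, and holds less often outside them. For the 134 steps counted in this class alone the correction has a median of +4.1 kcal/mol and spans +3.8 kcal/mol to +4.7 kcal/mol in four cases of five; this step lies over that range. The finer rule puts the reaction energy with zero-point energy of a further step of the class at its electronic reaction energy plus 4.1 kcal/mol, margin 0.6 kcal/mol (how far that range reaches from its median); the two margins come from how far the corrections scatter; the error of the level itself is in neither. On this step the coarser rule gives -26.2 kcal/mol against -25.7 kcal/mol computed: 0.5 kcal/mol apart, inside the coarser rule's margin of 1.1 kcal/mol. By the class's rule the estimate is -30.7 kcal/mol plus 4.1 kcal/mol, or -26.6 kcal/mol: a gap of 0.9 kcal/mol to the computed -25.7 kcal/mol, outside that rule's margin of 0.6 kcal/mol; here the coarser rule comes nearer.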